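`C[N+:3]([B-:9](F)(F)[CH2:8][C:1](c1ccoc1)=[CH2:5])=[CH2:7]>>C[N:3]([B:9](F)F)[CH2:7][CH2:5][C:1](c1ccoc1)=[CH2:8]`

`C[N+:3]([B-:9](F)(F)[CH2:8][C:1](c1cccc(C#N)c1)=[CH2:5])=[CH2:7]>>C[N:3]([B:9](F)F)[CH2:7][CH2:5][C:1](c1cccc(C#N)c1)=[CH2:8]`

Read from left to right, both reactions drawn here are of one class: each is a transfer of the allyl group from boron to the imine carbon within the adduct of an allylborane with an imine, over a ring of six, giving an aminoborane.

The single change between the two structures is the group on C1: the 3-furyl group, a furan ring, in the 3-furyl member, and the 3-cyanophenyl group, a benzene ring bearing a cyano group, in the 3-cyanophenyl member. All other atoms are the same in both drawings. Each reactant is an adduct in which B9 carries two fluorine atoms and is bonded to N3, and N3 carries a methyl group and a double bond to the methylene carbon C7. B9 bears a formal negative charge and N3 a formal positive charge. C8 is a methylene carbon bonded to B9 and to C1, and C1 has a double bond to the terminal methylene carbon C5. The atoms C5, C1, C8, B9, N3 and C7 make up an open chain with C5 and C7 at its ends. In both reactions C5-C7 forms and C8-B9 breaks. In the same step C5-C1 drops to a single bond, C1-C8 rises to a double bond and N3-C7 drops to a single bond. The varied group sits on C1, the middle carbon of the allyl unit. C1 itself neither forms nor breaks a bond, whereas each of its neighbours C5 and C8 does. Each product is a neutral aminoborane: N3 is bonded to the methyl group, to B9 with its two fluorine atoms, and to C7. C7 is bonded to C5, and C5 to C1, which now holds the varied group and a double bond to the terminal methylene carbon C8.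

No lower barrier is named where the two lie within 1.0 kcal/mol; each structure is the one optimised at B3LYP-D3(BJ)/def2-SVP, whatever the level of its energy; every barrier below is an electronic energy in the gas phase; the zero of both barriers is the reactant at its lowest located minimum. The barriers at M06-2X/def2-TZVP are 6.5 kcal/mol for the 3-furyl member and 8.0 kcal/mol for the 3-cyanophenyl member: the two lie 1.5 kcal/mol apart, and the 3-furyl member has the lower barrier. The 3-furyl member's barrier stands at 6.9 kcal/mol and the 3-cyanophenyl member's at 8.9 kcal/mol at ωB97M-V/def2-TZVP: the two lie 2.0 kcal/mol apart, and the 3-furyl member has the lower barrier. Between M06-2X/def2-TZVP and ωB97M-V/def2-TZVP the two barriers move by +0.4 kcal/mol (the 3-furyl member) and +0.9 kcal/mol (the 3-cyanophenyl member): the gap (the 3-cyanophenyl member's barrier less the 3-furyl member's) goes from +1.5 kcal/mol to +2.0 kcal/mol and so moves by 0.5 kcal/mol. Over 182 counted pairs, made of 134 reactions of this class, a gap moves by 0.2 kcal/mol in the median where a barrier moves by 0.9 kcal/mol (sizes alone), and by 0.4 kcal/mol or less in eight pairs of ten; of the 130 pairs whose gap is called at M06-2X/def2-TZVP, the order at ωB97M-V/def2-TZVP is the same in 127, the reverse in none and too close to call in 3; the class's count takes in this pair too. With a further pair of the class in view, the gap at ωB97M-V/def2-TZVP is usually found within 0.4 kcal/mol of the gap at M06-2X/def2-TZVP; a barrier by itself moves by 0.9 kcal/mol in the median, at least twice as far as a gap (0.2 kcal/mol); these numbers leave aside how near either level comes to the truth. This pair's gap moves by 0.5 kcal/mol, beyond the allowance of 0.4 kcal/mol; the pair's order holds: the 3-furyl member has the lower barrier at M06-2X/def2-TZVP and at ωB97M-V/def2-TZVP.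

How often such an estimate holds was counted on some computed cases of the class; for further cases it may hold less often.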